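I start at the reactant end, where no bond has changed yet. Here is the step as drawn: `CC(C)C[C:9]1=[CH:6][CH:1]=[CH:2][C@H:5]1[SiH3:3]>>CC(C)C[C:9]1=[CH:5][C@H:2]([SiH3:3])[CH:1]=[CH:6]1`.

As drawn, from left to right, this step is a [1,5]-sigmatropic shift of a silyl group around a cyclopentadiene ring.

I read the left side. The ring has five carbons: C9, C6, C1, C2 and C5. Two double bonds are drawn in it, C6-C9 and C2-C1, and C1-C6 is drawn as a single bond joining them. C6 and C1 each hold one hydrogen. C5 is the ring carbon with four single bonds: it holds a hydrogen, the silicon atom Si3 and its two ring neighbours, C2 and C9. C9 carries the isobutyl group. That group stays on C9 on both sides of the arrow, and it takes no part in the bonds that change.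

Now the right side. Si3 stands on C2, and it keeps its three hydrogens. C2 is now the ring carbon with four single bonds. The atoms of the ring stay joined in the same sequence, and the ring is still five-membered.

I write down what the drawing demands. Si3-C5 breaks. Si3-C2 forms. C5-C9 rises to a double bond. C1-C6 rises to a double bond. C2-C1 drops to a single bond. C6-C9 drops to a single bond. That settles the bookkeeping of the structures.

Two things stay open for me: the place of the transition state on the path and its height. I need numbers for both, and I fix the terms now. Unless something else is named, barriers are counted from the minimum at the reactant end of the path and given in electronic energy, in the gas phase, at B3LYP-D3(BJ)/def2-SVP. The bond orders are of Wiberg's kind, in the IAO basis.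

I look at Si3 and its two carbons, C5 and C2. At 24% of the stretch of the path in which the bonds change, the electronic energy at B3LYP-D3(BJ)/def2-SVP in the gas phase is 7.3 kcal/mol above the minimum at the reactant end of the path, with Si3-C2 at 2.38 Å (bond order 0.14), Si3-C5 at 1.97 Å (0.73).

I take the open matters in turn. Where does the transition state lie? 49% of the stretch of the path in which the bonds change lies before the transition state. Early or late is judged here by the bond orders: on average the two forming and breaking bonds have come 51% of their way at the transition state (early under 40%, late over 60%), which makes it central; the place on the way, in per cent of the stretch, is a second measure.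

How high does that transition state stand? The calculation gives a barrier of 13.7 kcal/mol at B3LYP-D3(BJ)/def2-SVP in the gas phase, in electronic energy, above the minimum at the reactant end of the path. Beside that barrier stands a barrier of 12.0 kcal/mol at ωB97M-V/def2-TZVP//B3LYP-D3(BJ)/def2-SVP in the gas phase, in electronic energy, above the minimum at the reactant end of the path. The path runs in one stage.

I return to Si3, C2 and C5. At 100% of the stretch of the path in which the bonds change, the electronic energy at B3LYP-D3(BJ)/def2-SVP in the gas phase is 2.9 kcal/mol above the minimum at the reactant end of the path, with Si3-C2 at 1.94 Å (bond order 0.78), Si3-C5 at 2.57 Å (0.07). At 100% of that stretch the path is not yet at its end: the energy there lies 3.2 kcal/mol above the minimum at the product end of the path. The step comes out with a reaction energy of -0.3 kcal/mol at B3LYP-D3(BJ)/def2-SVP in the gas phase, in electronic energy, between the minima at the two ends of the path.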